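This case opens at the reactant end of the path, where the azide and the alkene are still two separate molecules. The reaction as drawn is `CS(=O)(=O)[N:8]=[N+:2]=[N-:7].C1CC([CH:4]=[CH2:6])C1>>CS(=O)(=O)[N:8]1[N:2]=[N:7][C@H:4](C2CCC2)[CH2:6]1`.

On the left, a sulfonyl sulfur carries a methyl group and two oxygens and is bonded to N8. From N8 the chain of nitrogens runs through N2, which bears a formal positive charge, to the terminal N7, which bears a formal negative charge. N8-N2 and N2-N7 are both drawn double. The second molecule has a four-membered carbon ring, and one ring carbon carries the vinyl group, whose inner carbon is C4 and whose methylene end is C6. C6-C4 is drawn double.

As drawn, from left to right, this step is a 1,3-dipolar cycloaddition of an azide to an alkene.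

Reading across the arrow, two bonds form, N8-C6 and N7-C4. N8-N2 drops to a single bond, and C6-C4 drops to a single bond. The atoms N8, N2, N7, C4 and C6 stand in one ring of five atoms, drawn with the sulfonyl group on N8 and the four-membered ring on C4. C4 carries one hydrogen and C6 carries two. The drawing names the atoms that change partners; it holds no energies and no distances. Those come from the calculation.

The level is B3LYP-D3(BJ)/def2-SVP in the gas phase, the energies are given in electronic energy and a barrier is counted from the complex of the two partners, unless something else is named. In what follows, the charges are IAO charges and the bond orders are of Wiberg's kind, in the IAO basis.

The pairs to watch along the path are N8 with C6 and N7 with C4. Once 26% of the stretch of the path in which the bonds change lies behind, the electronic energy at B3LYP-D3(BJ)/def2-SVP in the gas phase has come to 17.2 kcal/mol above the complex of the two partners; N8-C6 measures 2.32 Å (bond order 0.17), N7-C4 measures 2.32 Å (0.19).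

Where along the stretch does the transition state for closing N8-C6 and N7-C4 lie? The transition state lies at 41% of the stretch of the path in which the bonds change. How high does the energy stand at that transition state? The computed profile has a 19.2 kcal/mol barrier in electronic energy above the complex of the two partners at B3LYP-D3(BJ)/def2-SVP in the gas phase. Beside it stands a 23.2 kcal/mol barrier in electronic energy above the complex of the two partners at ωB97M-V/def2-TZVP//B3LYP-D3(BJ)/def2-SVP in the gas phase. Is the transition state early or late? At the transition state the two forming bonds stand, on average, at 34% of their change in bond order; under 40% counts as early and over 60% as late, so it is early; the per cent of the stretch measures something else, the place on the way. The path runs in one stage.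

Return now to N8-C6 and N7-C4: once 76% of the stretch of the path in which the bonds change lies behind, the electronic energy at B3LYP-D3(BJ)/def2-SVP in the gas phase has come to 5.4 kcal/mol above the complex of the two partners; N8-C6 measures 1.80 Å (bond order 0.74), N7-C4 measures 1.80 Å (0.76).

From the point at 76% of that stretch the energy has 27.2 kcal/mol yet to fall to the minimum at the product end of the path. The step as a whole comes to a reaction energy of -21.8 kcal/mol in electronic energy between the minima at the two ends of the path at B3LYP-D3(BJ)/def2-SVP in the gas phase.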